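`CCO[C:8]1=[C:10](Cl)[C:3](=[O:2])[C:4](=[O:1])[O:5]1>>CCO[C:8]([C:10](Cl)=[C:3]=[O:2])=[O:5].[C-:4]#[O+:1]`

`CC(C)[C:8]1=[C:10](Cl)[C:3](=[O:2])[C:4](=[O:1])[O:5]1>>CC(C)[C:8]([C:10](Cl)=[C:3]=[O:2])=[O:5].[C-:4]#[O+:1]`

The two reactions shown share their class: either one, taken from left to right as drawn, is a loss of carbon monoxide from a furan-2,3-dione to an alpha-oxoketene.

One group is swapped between the two: the ethoxy member has an ethoxy group on C8, and the isopropyl member has an isopropyl group there. On the left-hand side of each reaction stands a single molecule, built on a five-membered ring of O5, C4, C3, C10 and C8. On the right-hand side stand two molecules: carbon monoxide, made of C4 and O1, and an open chain in which C8 is a carbonyl carbon and C3 a ketene carbon. In both reactions O5-C4 and C4-C3 break, so the ring is gone and C4 with O1 stands apart. O5-C8 rises to a double bond, and C3-C10 rises to a double bond as well. C10-C8 drops to a single bond. C4-O1 is double on the left-hand side and triple on the right-hand side. Neither bond that breaks touches C8; O5 is the atom between C8 and C4. The changed group is bonded to C8 on both sides, through the ethoxy oxygen in the ethoxy member and through the central isopropyl carbon in the isopropyl member, and C8 is an atom whose bonds to O5 and C10 change.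

What is compared throughout is the reaction energy at B3LYP-D3(BJ)/def2-SVP in the gas phase; two reaction energies within 1.0 kcal/mol of each other are too close to call; otherwise the more negative one is named as the lower; the structures of reactants and products were optimised once, at B3LYP-D3(BJ)/def2-SVP, and their harmonic frequencies come from that level too; one definition serves both members: right-hand side less left-hand side, taken between the separate, relaxed molecules of the two sides; each free energy is that of ideal gases at 1 atm and 298.15 K; one molecule ends as two in both reactions: translation and rotation are gained at the cost of vibration, a gain of entropy that the free energy counts and the electronic energy does not.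

Taken in electronic energy, the reaction energy is 13.4 kcal/mol in the ethoxy member's case and 25.3 kcal/mol in the isopropyl member's; the difference comes to 11.9 kcal/mol, and the lower value belongs to the ethoxy member.

For the reaction energy in free energy the calculation returns -1.7 kcal/mol for the ethoxy member and 10.2 kcal/mol for the isopropyl member; the ethoxy member's reaction energy is the lower of the two, by 11.9 kcal/mol.

The difference, the isopropyl member's reaction energy less the ethoxy member's, is itself a reaction energy: that of a formal exchange, the isopropyl member's reaction run forwards and the ethoxy member's run backwards.

On going from electronic energy to free energy the reaction energy of the ethoxy member shifts by -15.1 kcal/mol, the one of the isopropyl member by -15.1 kcal/mol; the difference is +11.9 kcal/mol both times: unchanged to the tenth.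

From 281 reactions of this class 387 pairs were formed and counted: a pair's difference changes by a median of 0.3 kcal/mol, against 15.7 kcal/mol for a reaction energy alone, both as sizes; in eight pairs out of ten the change is 0.6 kcal/mol or less; for the 227 pairs that can be ranked in electronic energy, the ranking in free energy is the same in 219, reversed in none and too close to call in 8; this pair was itself counted for the class.

If a pair is a new one of this class, no correction is applied: the difference in electronic energy is taken over in free energy, and eight times out of ten that misses by 0.6 kcal/mol or less; of the 227 ranked pairs the ranking survives in 219; single reaction energies are shifted at least twice as much, 15.7 kcal/mol against 0.3 kcal/mol in the median; the accuracy of the harmonic treatment is not what these counts test.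

The rule holds exactly here: the difference is the same to the tenth at both settings; and the ethoxy member keeps the lower reaction energy from electronic energy to free energy.

How often such an estimate holds was counted on some computed cases of the class; for further cases it may hold less often.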